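`C/[N:6]=[C:8](O)/[C:9](O)=[CH:7]\C`

Start with the groups on the reacting atoms: N6 carries a methyl group, C8 and C9 one hydroxyl group each, and C7 a methyl group and a hydrogen: `C/[N:6]=[C:8](O)/[C:9](O)=[CH:7]\C>>C[N:6]1[C:8](O)=[C:9](O)[CH:7]1C`. A carbon-nitrogen bond forms, a carbon-carbon single bond becomes a double bond, a carbon-carbon double bond becomes a single bond and a carbon-nitrogen double bond becomes a single bond: this pattern the step shares with the other members of its class, steps that start from one molecule, all from a public data set, all recomputed at one level. The class takes in which changing bonds share an atom and leaves out all else in a structure; in size the members go up to 9 non-hydrogen atoms.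

The reactant is an open chain with four backbone atoms, neutral as drawn, with no formal charge on any atom. It has a double bond at each end of the backbone, C8-N6 and C9-C7, and the single bond C8-C9 between them. The two hydroxyl groups stand on the two middle carbons, side by side. C8 has N6 as its other neighbour, and C9 has C7. The backbone ends, N6 and C7, are the atoms that join: C7-N6 forms. C9-C7 drops to a single bond, C8-N6 drops to a single bond, and C8-C9 rises to a double bond. At the saddle point the reacting atoms form a ring of four atoms.

New in the product is a four-membered ring, closed by C7-N6, with C8-C9 as its one double bond. N6 now bears three single bonds, to its methyl group, C8 and C7. C7 bears its methyl group, its hydrogen, N6 and C9. C8 and C9 each keep a hydroxyl group on the double bond.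

Both barriers count from the minimum at the reactant end of the path, at B3LYP-D3(BJ)/def2-SVP in the gas phase, with geometries and harmonic frequencies of that level; in this class one molecule passes through the saddle point. A barrier with zero-point energy is the electronic barrier plus the change in the energy that vibrations retain at absolute zero. This step's barrier: 57.9 kcal/mol in electronic energy, 56.6 kcal/mol with zero-point energy; the correction is -1.3 kcal/mol. The class is counted over 212 steps: their median correction is -1.3 kcal/mol, and four in five of them fall between -2.0 kcal/mol and -0.8 kcal/mol; the step told here lies inside that range. For a further step of the class: its electronic barrier less 1.3 kcal/mol, margin 0.7 kcal/mol: enough in at least four of five counted steps. Here: 57.9 kcal/mol less 1.3 kcal/mol leaves 56.6 kcal/mol, against 56.6 kcal/mol computed: 0.0 kcal/mol apart, inside the margin.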